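Look at the two molecules as drawn, `Br[c:8]1o[cH:4][cH:3][cH:1]1` and `O=C1C=CC(=O)[CH:6]=[C:9]1F`. What sits on the reacting atoms? C8 of the five-membered ring carries bromine and is bonded to the ring oxygen, C4 is bonded to the same oxygen and carries hydrogen. In the other partner C9 carries fluorine, C6 carries hydrogen, and each of the two stands next to a carbonyl group. C8-C9 forms and C4-C6 forms. C8-C1, C3-C4 and C9-C6 each drop to a single bond, while C1-C3 rises to a double bond. The product is `O=C1C=CC(=O)[C@]2(F)[C@H]1[C@@H]1C=C[C@@]2(Br)O1`, and the reacting atoms form a ring of six atoms at the endo transition state.

How high would you place the climb from the structures alone? The forecaster reasoned that the two carbonyl groups should make the step easier than with a plain alkene. It reasoned that the halogen on the furan ring would take some of that ease away, and that the two halogen-bearing carbons would meet in a tight place. The forecaster expected an energy release kept small by the sacrifice of the furan ring's special stability and by the short oxygen bridge.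

Now the convention: barriers are counted from the separated molecules; unless something else is named they are given in electronic energy, in the gas phase, at ωB97M-V/def2-TZVP//B3LYP-D3(BJ)/def2-SVP. For this saddle point the calculation finds a barrier in electronic energy above the separated molecules at ωB97M-V/def2-TZVP//B3LYP-D3(BJ)/def2-SVP in the gas phase that comes to 18.1 kcal/mol. On the height, the blind forecast of 17.0 kcal/mol for the barrier in electronic energy above the separated molecules at ωB97M-V/def2-TZVP//B3LYP-D3(BJ)/def2-SVP in the gas phase was 1.1 kcal/mol too low, which counts as a hit. The two sides of the equation are separated by a reaction energy in electronic energy between the separate, relaxed molecules of the two sides at ωB97M-V/def2-TZVP//B3LYP-D3(BJ)/def2-SVP in the gas phase that comes to -10.5 kcal/mol. The blind forecast of -11.0 kcal/mol for the reaction energy in electronic energy between the separate, relaxed molecules of the two sides at ωB97M-V/def2-TZVP//B3LYP-D3(BJ)/def2-SVP in the gas phase was 0.5 kcal/mol too low, which counts as a hit.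

What happens when you change the kind of energy? Going from electronic energy to electronic energy with zero-point energy at B3LYP-D3(BJ)/def2-SVP in the gas phase moves the barrier, counted from the separated molecules, by 0.6 kcal/mol, which counts as about the same. Next, going from electronic energy to enthalpy at B3LYP-D3(BJ)/def2-SVP in the gas phase moves the barrier, counted from the separated molecules, by 0.2 kcal/mol, which counts as about the same. The free energy is a different number: you get a barrier in free energy (harmonic, 1 atm) above the separated molecules at ωB97M-V/def2-TZVP//B3LYP-D3(BJ)/def2-SVP in the gas phase that comes to 32.7 kcal/mol. The treatment after Grimme lets each vibration's entropy lie between that of a harmonic oscillator and that of a free rotor, closer to the rotor the softer the vibration, while zero-point energy and enthalpy stay harmonic. With it you read a barrier in free energy (low modes after Grimme, 1 atm) above the separated molecules at ωB97M-V/def2-TZVP//B3LYP-D3(BJ)/def2-SVP in the gas phase that comes to 33.2 kcal/mol. Changing the standard state as well leaves a barrier in free energy (low modes after Grimme, 1 M) above the separated molecules at ωB97M-V/def2-TZVP//B3LYP-D3(BJ)/def2-SVP in the gas phase that comes to 31.3 kcal/mol.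

And from where do you count? Start at the complex, and the same saddle point has a barrier in electronic energy above the complex of the two partners at ωB97M-V/def2-TZVP//B3LYP-D3(BJ)/def2-SVP in the gas phase that comes to 24.8 kcal/mol.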